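I start with the drawing. The ring is `O=c1cccco1`. One partner is `CC(C)=CC=O`, the other `CC(C)=CCl`. Both partners share one skeleton: a carbon with two methyl groups, double-bonded to a carbon that holds one hydrogen and one variable group. That group is the only change. In the formyl member it is a formyl group, and in the chloro member it is a chlorine.

Now I put labels on the atoms. The formyl reaction as drawn is `O=c1o[cH:3][cH:8][cH:9][cH:7]1.C[C:5](C)=[CH:1]C=O>>C[C:5]1(C)[C@H:3]2OC(=O)[C@H:7]([CH:9]=[CH:8]2)[C@@H:1]1C=O`. The chloro member carries the same labels. I read off the ring. C3 sits next to the ring oxygen. C7 sits next to the ring carbonyl carbon. C8 and C9 lie between them. On the partner, C5 carries the two methyl groups and C1 carries the group that varies. Two bonds form: C7-C1 and C3-C5. C1-C5 drops to a single bond and C9-C8 rises to a double bond. That fixes where the change sits: on C1, an atom that gains a bond.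

What should that change do? The forecaster reasoned that a formyl group conjugated with the alkene would strongly lower its empty orbital and, mistakenly, that it would make C1 electrophilic, when the electrophilic end of this alkene is the far carbon, C5. It reasoned that chlorine would leave the alkene essentially unactivated. The forecaster expected the formyl member to have the lower barrier and guessed a size for that gap.

What follows is electronic energy at ωB97M-V/def2-TZVP on geometries from B3LYP-D3(BJ)/def2-SVP in the gas phase wherever nothing else is named, with each barrier counted from the separated molecules. The blind forecast that the formyl member would have the lower barrier holds: the barrier in electronic energy above the separated molecules at ωB97M-V/def2-TZVP//B3LYP-D3(BJ)/def2-SVP in the gas phase for the chloro member, 24.4 kcal/mol, is higher than that for the formyl member, 20.2 kcal/mol. As for the size of the gap, the blind forecast of 5.0 kcal/mol for the gap by which the formyl member would lie below the other, both barriers taken in electronic energy above the separated molecules at ωB97M-V/def2-TZVP//B3LYP-D3(BJ)/def2-SVP in the gas phase, came out 0.8 kcal/mol too large, which counts as a hit. I carry one figure forward: the barrier in electronic energy above the separated molecules at ωB97M-V/def2-TZVP//B3LYP-D3(BJ)/def2-SVP in the gas phase of the chloro member lies 4.2 kcal/mol above that of the formyl member.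

Next I go to the transition states and take the bonds one at a time. The formyl member's transition state is s-cis: the oxygen of the formyl group lies on the same side of its bond to C1 as the double bond C1-C5. The varied group stands on C1. I ask about C7-C1 now. Bond orders are Wiberg bond orders in the IAO basis, at B3LYP-D3(BJ)/def2-SVP. The share of its change in bond order that C7-C1 has made at the transition state of the formyl member, 33%, is smaller than that at the transition state of the chloro member, 39%. One bond done. I move across to C3-C5, the bond that starts from C5. The share of its change in bond order that C3-C5 has made at the transition state of the formyl member, 50%, is larger than that at the transition state of the chloro member, 43%. Inside the formyl member, C3-C5 is further along than C7-C1 at the transition state of the formyl member.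

Now I take the two bonds as a pair. The mean share of their change in bond order that the two forming bonds have made at the transition state of the formyl member, 42%, and that at the transition state of the chloro member, 41%, are about the same. How evenly do they move? The synchronicity at the transition state of the formyl member, 0.80, is smaller than that at the transition state of the chloro member, 0.95. Where on the path does each transition state stand? The transition state is central in both members. And where does the step end? The reaction energy in electronic energy between the separate, relaxed molecules of the two sides at ωB97M-V/def2-TZVP//B3LYP-D3(BJ)/def2-SVP in the gas phase for the chloro member, -27.6 kcal/mol, is lower than that for the formyl member, -26.0 kcal/mol. One more look at the two barriers. The barrier in electronic energy above the separated molecules at B3LYP-D3(BJ)/def2-SVP in the gas phase for the formyl member, 16.7 kcal/mol, is lower than that for the chloro member, 19.9 kcal/mol.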